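`C[Si](C)(C)O/[C:3]([CH:6]=[CH2:7])=[CH:11]/[CH:4]=[CH:8]\[CH3:2]`

What does the group on C3 do to the reaction `C[Si](C)(C)O/[C:3]([CH:6]=[CH2:7])=[CH:11]/[CH:4]=[CH:8]\[CH3:2]>>C[Si](C)(C)O[C:3](=[CH:6]/[CH3:7])/[CH:11]=[CH:4]\[CH:8]=[CH2:2]`? That is the trimethylsiloxy member. The tert-butoxy member starts from `[CH2:7]=[CH:6]/[C:3](=[CH:11]\[CH:4]=[CH:8]/[CH3:2])OC(C)(C)C`. The two differ in one group: the oxygen on C3 holds a silicon with three methyl groups in one member and a carbon with three methyl groups in the other.

Start with the drawing. H2 leaves the methyl end of the chain, C2, and lands on the vinyl end, C7, with seven carbons counted from end to end. H2-C2 breaks and H2-C7 forms. C2-C8, C4-C11 and C3-C6 each rise to a double bond, while C8-C4, C11-C3 and C6-C7 each drop to a single bond. The group therefore sits on an atom that neither gains nor loses a bond to hydrogen: C3 only trades one double bond for another. C6 stands between C3 and C7, and C11, C4 and C8 stand between C3 and C2.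

That leaves three questions for the bench chemist. How high is the barrier in each member? How far have the two bonds to H2 come at the transition state? And where does the step end?

The barrier comes first. Energies are given in electronic energy at ωB97M-V/def2-TZVP//B3LYP-D3(BJ)/def2-SVP in the gas phase, unless something else is named, and a barrier is counted from the reactant at its lowest located minimum. In the calculation, going from the tert-butoxy member to the trimethylsiloxy member raises the barrier in electronic energy above the reactant at its lowest located minimum at ωB97M-V/def2-TZVP//B3LYP-D3(BJ)/def2-SVP in the gas phase by 2.4 kcal/mol, from 28.4 kcal/mol to 30.8 kcal/mol.

Now the transition states. By bond order is meant the Wiberg bond order in the IAO basis, at B3LYP-D3(BJ)/def2-SVP. The forming bond, H2-C7, is the one on the C6 side of C3, and the breaking bond, H2-C2, lies on the other side. Has either one come further in either member? The optimised structures answer member by member: at the transition state of the trimethylsiloxy member, H2-C2 and H2-C7 are about equally far along. In the other structure, H2-C2 and H2-C7 are about equally far along at the transition state of the tert-butoxy member.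

Do the two members differ in how far these bonds have come, or in how evenly they change? Side by side, the two members are about the same in the mean share of their change in bond order that the two forming and breaking bonds have made, the share of its change in bond order that H2-C7 has made, the share of its change in bond order that H2-C2 has made and the synchronicity, all at the transition state. And where on the path does the saddle point stand? Here the transition state is central in both members.

The step ends at `C=C/C=C\C(=C/C)O[Si](C)(C)C` for the trimethylsiloxy member, with the methyl group now on the far end of the chain. For the two members, the reaction energy in electronic energy between the separate, relaxed molecules of the two sides at ωB97M-V/def2-TZVP//B3LYP-D3(BJ)/def2-SVP in the gas phase for the tert-butoxy member, 1.0 kcal/mol, and that for the trimethylsiloxy member, 1.7 kcal/mol, are about the same.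

The barriers also come from the method behind the geometries, and there the barrier in electronic energy above the reactant at its lowest located minimum at B3LYP-D3(BJ)/def2-SVP in the gas phase for the tert-butoxy member, 22.9 kcal/mol, is lower than that for the trimethylsiloxy member, 24.7 kcal/mol.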